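Look at what sits on the reacting atoms. In `C#[C:9][C:1](=O)C(C)(C)O`, C1 is a ketone carbon: it carries the carbonyl oxygen, a carbon bearing two methyl groups and a hydroxyl group, and the alkyne carbon C9. C9 belongs to a terminal triple bond. The partner is plain ethylene, `[CH2:5]=[CH2:6]`, with two methylene ends, C5 and C6, and nothing else on them.

The product, `C#[C:9][CH2:5][CH2:6][C:1](=O)C(C)(C)O`, has the two ethylene carbons sitting between C1 and C9. Two new bonds are needed for that. C6-C1 forms. C5-C9 forms. The old link C1-C9 breaks, and C6-C5 drops to a single bond. The four reacting atoms make a ring of four at the saddle point.

What would one guess from the drawing alone? A forecaster who saw only the structures reasoned that swapping a single bond and a double bond for two single bonds in a four-membered ring should demand heavy distortion, so the barrier should be very high. The forecaster argued that C1 should be the electron-hungry site, with the carbonyl oxygen expected to take up charge as C6 comes in. It reasoned that the alkynyl group could carry negative charge like a departing group, while positive character on C5 would find no support on a bare methylene. The forecaster concluded that C6-C1 would be the more developed of the two new bonds, and that C5-C9 would be the more distant contact.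

Now the geometry of the saddle point itself. The calculation gives lengths of 1.75 Å for C6-C1 and 2.00 Å for C5-C9 and 1.65 Å for C1-C9 at the transition state. On the contact at the ketone carbon: the forecast of 2.02 Å for C6-C1 was 0.27 Å too long. On the contact at the alkyne carbon: the forecast of 2.30 Å for C5-C9 was 0.30 Å too long.

Distances say only so much about how much bonding is there, and bond orders speak to that directly. A word on terms: by bond order is meant the Wiberg bond order in the IAO basis, by charge the IAO charge, at B3LYP-D3(BJ)/def2-SVP on the data set's geometries. The calculation finds that C6-C1 has made 66% of its change in bond order at the transition state, and C5-C9 has made 35% of its change in bond order. For the bond being given up, C1-C9 has made 30% of its change in bond order. On the two new bonds: the blind forecast that C6-C1 would be further along than C5-C9 at the transition state holds: at the transition state, C6-C1 is further along than C5-C9. The ethylene bond shows a bond order of 1.22 for C6-C5 at the transition state. Averaged over the ring, the three forming and breaking bonds have made 44% of their change in bond order on average, and the saddle point is central.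

Where does the charge sit in this ring? The calculation puts C1 with a charge of 0.32 e at the transition state and C6 with a charge of -0.32 e, the two atoms of the bond at the ketone. At the other side of the ring it gives C9 with a charge of -0.11 e and C5 with a charge of -0.13 e.

That leaves the energies. On conventions: what follows is electronic energy at B3LYP-D3/TZVP in the gas phase wherever nothing else is named, with each barrier counted from the separate reactants, each as the data set optimised it on its own. The saddle point and the energies, at B3LYP-D3/TZVP, come from the RGD1 data set, which assigned the saddle point to this reaction with a trained classifier and reports no path followed from it at a DFT level; ours, on the data set's geometries, are the bond orders and charges, at B3LYP-D3(BJ)/def2-SVP. How high is the climb? The calculation gives a barrier of 51.2 kcal/mol in electronic energy at B3LYP-D3/TZVP in the gas phase (above the separate reactants, each as the data set optimised it on its own). On that height: the blind forecast of 70.0 kcal/mol for the barrier in electronic energy at B3LYP-D3/TZVP in the gas phase (above the separate reactants, each as the data set optimised it on its own) was 18.8 kcal/mol too high. For the two sides set against each other, the calculation gives a reaction energy in electronic energy at B3LYP-D3/TZVP in the gas phase (between the molecules of the two sides, each as the data set optimised it on its own) that comes to -32.1 kcal/mol. The way back, pulling ethylene out of the product again, faces an 83.2 kcal/mol reverse barrier in electronic energy at B3LYP-D3/TZVP in the gas phase (above the product as the data set optimised it on its own).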